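`C[C@H:7]1[CH:1]=[C:3](C2CCC2)[CH2:8][S:6]1(=O)=O>>C/[CH:7]=[CH:1]/[C:3](C1CCC1)=[CH2:8].O=[S:6]=O`

`C[C@H:7]1[CH:1]=[C:3](OC(F)(F)F)[CH2:8][S:6]1(=O)=O>>C/[CH:7]=[CH:1]/[C:3](OC(F)(F)F)=[CH2:8].O=[S:6]=O`

Each of the two reactions drawn here, read from left to right, is a cheletropic loss of sulfur dioxide from a 3-sulfolene to a diene.

Same in both: a five-membered ring of four carbons and one sulfur, with two oxo oxygens on the sulfur. Going round the ring, S6 is bonded to C7 and C8. C7 carries the methyl group and one hydrogen, and it is the stereocentre. C1 carries one hydrogen and is double-bonded to C3, and C3 is joined to C8, a methylene carbon that closes the ring back to S6. Two bonds break, C7-S6 and C8-S6, and the sulfur leaves with both its oxygens. C7-C1 rises to a double bond, C3-C8 rises to a double bond, and C1-C3 drops to a single bond. The one change is the group on C3. The cyclobutyl member has a cyclobutyl group there, bound through a ring carbon; the trifluoromethoxy member has a trifluoromethoxy group, bound through its oxygen. C3 has no bond to S6; it stands next to C8, which loses its bond to sulfur. Each member gives sulfur dioxide and an open-chain diene, with the varied group still on C3 and the C7-C1 double bond drawn trans.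

Both media are asked on one set of geometries, optimised in the gas phase; every barrier below is an electronic energy at B3LYP-D3(BJ)/def2-SVP; at 1.0 kcal/mol or less a gap counts as too close to call; both members' barriers are counted from the reactant at its lowest located minimum.

For the cyclobutyl member the barrier in the gas phase is 19.7 kcal/mol, for the trifluoromethoxy member it is 18.8 kcal/mol, a gap of 0.9 kcal/mol: too close to call.

The barriers in a conductor-like polarizable continuum model of acetonitrile are 20.1 kcal/mol for the cyclobutyl member and 18.7 kcal/mol for the trifluoromethoxy member: the trifluoromethoxy member has the lower one, by 1.4 kcal/mol.

The change from the gas phase to the conductor-like model of acetonitrile moves the cyclobutyl member's barrier by +0.4 kcal/mol and the trifluoromethoxy member's by -0.1 kcal/mol; the gap, the trifluoromethoxy member's barrier less the cyclobutyl member's, goes from -0.9 kcal/mol to -1.4 kcal/mol: a move of 0.5 kcal/mol.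

Taking the counted pairs of the class together, 397 pairs of 293 reactions, a single barrier moves by a median of 0.9 kcal/mol, the gap of a pair by a median of 0.7 kcal/mol, signs left aside; eight of ten gaps keep within 1.5 kcal/mol; among the 225 pairs with a called gap in the gas phase the order is the same in the conductor-like model of acetonitrile for 173, the other way round for 1 and too close to call for 51; this pair is among those counted.

If a further pair of this class is in question, the gap in the conductor-like model of acetonitrile is estimated as the gap in the gas phase, plus or minus 1.5 kcal/mol in eight cases of ten; a barrier by itself moves by 0.9 kcal/mol in the median, more than a gap (0.7 kcal/mol) but less than twice as far; what is counted is how the change of medium carries through a pair, not the error of the continuum model.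

Worked on this pair: a move of 0.5 kcal/mol, within the 1.5 kcal/mol that eight of ten keep; too close to call in the gas phase, the pair's order is called in the conductor-like model of acetonitrile: the trifluoromethoxy member has the lower barrier.

How often such an estimate holds was counted on some computed cases of the class; for further cases it may hold less often.

Outside that comparison, on the same geometries, the more reliable ωB97M-V/def2-TZVP gives gas-phase barriers of 34.5 kcal/mol for the cyclobutyl member and 32.3 kcal/mol for the trifluoromethoxy member. By those values the trifluoromethoxy member has the lower barrier.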